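`C[C:2](=O)[O:6][N-:5][C:9](=[O:4])[c:1]1cccc(Cl)c1`

The reactant is built around N5, which bears the formal negative charge. One neighbour of N5 is O6, and O6 carries an acetyl group through the carbonyl carbon C2. The other neighbour is the carbonyl carbon C9, which holds O4 and the aryl ring at C1. That ring has a chlorine meta to C1. The step as drawn is `C[C:2](=O)[O:6][N-:5][C:9](=[O:4])[c:1]1cccc(Cl)c1>>C[C:2](=O)[O-:6].Clc1ccc[c:1]([N:5]=[C:9]=[O:4])c1`.

As drawn, from left to right, this step is a Lossen rearrangement of an O-acyl hydroxamate anion to an isocyanate and a carboxylate ion.

Which bonds must change? C1-N5 forms, and C1-C9 and N5-O6 break. C9-N5 rises to a double bond. The aryl ring ends on N5, and O6 leaves with the acetyl group as a carboxylate ion.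

What should this cost? The forecaster reasoned that the negative charge on N5 would give a strong push. It reasoned that the departing carboxylate would pull, and that the surrounding continuum would stabilise its charge. The forecaster expected the aryl group to migrate well, and it expected the meta chlorine to raise the barrier slightly. The forecaster inferred a figure for the barrier from these factors.

What should the step release? The forecaster pictured a weak nitrogen-oxygen bond and, mistakenly, a localised charge on the reactant side, where the charge is in fact shared between N5 and O4. It expected two stable products, with a robust isocyanate and a delocalised, well-solvated carboxylate. The forecaster concluded that the step should run clearly downhill.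

How high, then, is the barrier? Barriers are counted from the reactant at its lowest located minimum; unless something else is named they are given in electronic energy, in a conductor-like polarizable continuum model of water, at ωB97M-V/def2-TZVP//B3LYP-D3(BJ)/ma-def2-SVP (with p functions on hydrogen); the geometries were optimised in that medium too. The calculation finds a barrier in electronic energy above the reactant at its lowest located minimum at ωB97M-V/def2-TZVP//B3LYP-D3(BJ)/ma-def2-SVP (with p functions on hydrogen) in a conductor-like polarizable continuum model of water that comes to 31.7 kcal/mol. The blind forecast of 21.0 kcal/mol for the barrier in electronic energy above the reactant at its lowest located minimum at ωB97M-V/def2-TZVP//B3LYP-D3(BJ)/ma-def2-SVP (with p functions on hydrogen) in a conductor-like polarizable continuum model of water came out 10.7 kcal/mol too low.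

What does the same saddle point look like in other kinds of energy? Next in line stands a barrier in electronic energy with zero-point energy above the reactant at its lowest located minimum at ωB97M-V/def2-TZVP//B3LYP-D3(BJ)/ma-def2-SVP (with p functions on hydrogen) in a conductor-like polarizable continuum model of water that comes to 28.7 kcal/mol. Then comes a barrier in enthalpy above the reactant at its lowest located minimum at ωB97M-V/def2-TZVP//B3LYP-D3(BJ)/ma-def2-SVP (with p functions on hydrogen) in a conductor-like polarizable continuum model of water that comes to 29.4 kcal/mol. The harmonic treatment yields a barrier in free energy (harmonic, 1 atm) above the reactant at its lowest located minimum at ωB97M-V/def2-TZVP//B3LYP-D3(BJ)/ma-def2-SVP (with p functions on hydrogen) in a conductor-like polarizable continuum model of water that comes to 27.1 kcal/mol. The treatment of the low modes yields a barrier in free energy (low modes after Grimme, 1 atm) above the reactant at its lowest located minimum at ωB97M-V/def2-TZVP//B3LYP-D3(BJ)/ma-def2-SVP (with p functions on hydrogen) in a conductor-like polarizable continuum model of water that comes to 27.7 kcal/mol.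

A standard state fixes the pressure or the concentration of each dissolved species at which its free energy is quoted. For the other standard state, the two treatments give a barrier in free energy (harmonic, 1 M) above the reactant at its lowest located minimum at ωB97M-V/def2-TZVP//B3LYP-D3(BJ)/ma-def2-SVP (with p functions on hydrogen) in a conductor-like polarizable continuum model of water that comes to 27.1 kcal/mol and a barrier in free energy (low modes after Grimme, 1 M) above the reactant at its lowest located minimum at ωB97M-V/def2-TZVP//B3LYP-D3(BJ)/ma-def2-SVP (with p functions on hydrogen) in a conductor-like polarizable continuum model of water that comes to 27.7 kcal/mol.

What happens when the geometries stay and the method changes? The barrier in electronic energy above the reactant at its lowest located minimum in a conductor-like polarizable continuum model of water, always with the saddle point and the minima on both sides as optimised at B3LYP-D3(BJ)/ma-def2-SVP (with p functions on hydrogen), comes to 28.0 kcal/mol at B3LYP-D3(BJ)/ma-def2-SVP (with p functions on hydrogen), 25.5 kcal/mol at B3LYP-D3(BJ)/def2-TZVP, 30.5 kcal/mol at ωB97X-D/def2-TZVP and 31.7 kcal/mol at ωB97M-V/def2-TZVP.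

And what does the medium do? Going from the gas phase to a conductor-like polarizable continuum model of dichloromethane at B3LYP-D3(BJ)/ma-def2-SVP (with p functions on hydrogen), both on the geometries optimised in a conductor-like polarizable continuum model of water, in electronic energy, lowers the barrier, counted from the reactant at its lowest located minimum, by 4.6 kcal/mol. Going from the gas phase to a conductor-like polarizable continuum model of acetonitrile at B3LYP-D3(BJ)/ma-def2-SVP (with p functions on hydrogen), both on the geometries optimised in a conductor-like polarizable continuum model of water, in electronic energy, lowers the barrier, counted from the reactant at its lowest located minimum, by 5.2 kcal/mol. Going from the gas phase to a conductor-like polarizable continuum model of water at B3LYP-D3(BJ)/ma-def2-SVP (with p functions on hydrogen), both on the geometries optimised in a conductor-like polarizable continuum model of water, in electronic energy, lowers the barrier, counted from the reactant at its lowest located minimum, by 5.4 kcal/mol.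

Where does the step lead? The step delivers a -30.2 kcal/mol reaction energy in electronic energy between the minima at the two ends of the path at ωB97M-V/def2-TZVP//B3LYP-D3(BJ)/ma-def2-SVP (with p functions on hydrogen) in a conductor-like polarizable continuum model of water. The path also shows a -35.1 kcal/mol reaction energy in electronic energy between the minima at the two ends of the path at B3LYP-D3(BJ)/ma-def2-SVP (with p functions on hydrogen) in a conductor-like polarizable continuum model of water. The calculation closes with a -25.0 kcal/mol reaction energy in electronic energy between the separate, relaxed molecules of the two sides at ωB97M-V/def2-TZVP//B3LYP-D3(BJ)/ma-def2-SVP (with p functions on hydrogen) in a conductor-like polarizable continuum model of water. The blind forecast of -36.0 kcal/mol for the reaction energy in electronic energy between the separate, relaxed molecules of the two sides at ωB97M-V/def2-TZVP//B3LYP-D3(BJ)/ma-def2-SVP (with p functions on hydrogen) in a conductor-like polarizable continuum model of water came out 11.0 kcal/mol too low.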